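`CO[C:3]([CH:1]=[CH2:2])=[CH2:4].O=C1C=CC(=O)[CH:7]=[C:8]1Cl`

I begin with the ring where the bonds change: at the saddle point the reacting atoms form a ring of six, namely C1, C2, C3, C4, C7 and C8. I read them off the step as drawn: `CO[C:3]([CH:1]=[CH2:2])=[CH2:4].O=C1C=CC(=O)[CH:7]=[C:8]1Cl>>CO[C:3]1=[CH:1][CH2:2][C@H:7]2C(=O)C=CC(=O)[C@@:8]2(Cl)[CH2:4]1`.

C1, C2, C3 and C4 make up a chain of four carbons, and the methoxy group stands on C3. C7 and C8 belong to the ring with the two carbonyl groups. C8 carries the chlorine. Two bonds must form, so I name them: C2-C7 forms, and C4-C8 forms. C2-C1 drops to a single bond. C3-C4 drops to a single bond. C7-C8 drops to a single bond. C1-C3 rises to a double bond. In the drawn product, C1, C2, C7, C8, C4 and C3 stand in a new ring of six atoms.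

The step drawn here, read from left to right, is a Diels-Alder reaction.

The transition state is endo: the rest of the dienophile's ring, the ring that holds C7 and C8, points towards C1 and C3.

Now the energies. The saddle point and the minima on both sides were optimised at B3LYP-D3(BJ)/def2-SVP. Every other level here is a single point on those structures. What happens to the barrier at B3LYP-D3(BJ)/def2-TZVP? What happens to it at M06-2X/6-31G(d)? How high is it at each level?

I fix my convention now: energies are given in electronic energy at B3LYP-D3(BJ)/def2-SVP in the gas phase, unless something else is named, and a barrier is counted from the separated molecules.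

I take the shifts in turn, starting with the change of basis set. Going from B3LYP-D3(BJ)/def2-SVP to B3LYP-D3(BJ)/def2-TZVP//B3LYP-D3(BJ)/def2-SVP, in electronic energy in the gas phase, raises the barrier, counted from the separated molecules, by 4.7 kcal/mol.

Then I return to the starting level and make the other change. Going from B3LYP-D3(BJ)/def2-SVP to M06-2X/6-31G(d)//B3LYP-D3(BJ)/def2-SVP, in electronic energy in the gas phase, raises the barrier, counted from the separated molecules, by 2.8 kcal/mol.

With both shifts written down, I turn to the barriers themselves. Keeping the structures of the saddle point and of the minima on both sides as B3LYP-D3(BJ)/def2-SVP gave them, the barrier in electronic energy above the separated molecules in the gas phase is 7.5 kcal/mol at B3LYP-D3(BJ)/def2-SVP, 12.2 kcal/mol at B3LYP-D3(BJ)/def2-TZVP and 10.3 kcal/mol at M06-2X/6-31G(d).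

One question remains: what separates the two sides of the step? I start from the level of the structures and write down a reaction energy between the separate, relaxed molecules of the two sides, in electronic energy at B3LYP-D3(BJ)/def2-SVP in the gas phase that comes to -45.1 kcal/mol.

Keeping the same order of levels, I note a reaction energy between the separate, relaxed molecules of the two sides, in electronic energy at B3LYP-D3(BJ)/def2-TZVP//B3LYP-D3(BJ)/def2-SVP in the gas phase that comes to -36.1 kcal/mol.

I close the list with a reaction energy between the separate, relaxed molecules of the two sides, in electronic energy at M06-2X/6-31G(d)//B3LYP-D3(BJ)/def2-SVP in the gas phase that comes to -49.5 kcal/mol. Outside that comparison, ωB97M-V/def2-TZVP, which benchmarks usually find more accurate, gives this step a barrier of 14.8 kcal/mol and a reaction energy of -46.2 kcal/mol on the same geometries.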